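On seeing `CSc1ncnc2c1[nH]nc2[C@H]1[C@H]([C@H](O)[C@H](O1)CO)[N:7](C)CCC[CH2:9][Br:2]>>n1cnc(SC)c2c1c(n[nH]2)[C@@H]1O[C@@H]([C@@H](O)[C@@H]1[N+:7]1([CH2:9]CCC1)C)CO.[Br-:2]`, the forecaster thought that the neutral reactant would have to become an ion pair with its charges separated. The drawing shows a displacement of bromide by an amine of the same chain, which closes a ring. The forecaster reasoned that the barrier would have to pay for those charges in the gas phase. Several things should make that bill smaller. Bromide should leave readily, and a tertiary amine should be a strong attacker. The tether should make a five-membered closure easy. The forecaster mistakenly thought that the large heteroaromatic system might help to carry the positive charge, but saturated sugar carbons cut it off from N7, so it could at most stabilise that charge through space. The nearby ribose hydroxyl groups or the ring hydrogen on nitrogen might also reach the departing bromide in a weak contact, which would ease the transition state.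

Other things should count against the closure. The forecaster judged that a secondary sugar carbon on N7 would make that nitrogen harder to reach. It thought the four-carbon chain could not give a straight line of attack at no cost. The reactant might also have to give up some favourable contacts of its own. The forecaster concluded with a single estimate for the barrier, weighing both lists.

On the geometry, the forecaster reasoned that separating the charges would demand heavy stretching of the carbon-bromine bond. It expected the forming N7-C9 bond to be fairly advanced at the transition state, and it argued that the tether would keep that bond from getting much shorter.

What does the calculation make of this step? The geometries and energies were obtained with OrbMol v2 (a neural network potential). Gas-phase electronic energy is meant, measured from the minimum on the reactant side.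

How high is the barrier? The calculation arrives at a barrier of 26.3 kcal/mol. The blind guess of 25.0 kcal/mol for the barrier lies 1.3 kcal/mol under the calculated value. Next comes a reaction energy that comes to 5.7 kcal/mol between the path's two minima, with the products together as an ion pair. The path began from a single starting conformer.

Now the two bonds at stake, one at a time. Wiberg bond orders were computed with GFN2-xTB. On the leaving side, the optimised structures give C9-Br2 of length 1.96 Å at the path's start, and then a C9-Br2 distance of 2.52 Å in the transition state. The guess of 2.58 Å for C9-Br2 is 0.06 Å longer than the calculated value. Beside that length stands a C9-Br2 bond order of 0.54.

On the attacking side, the new ring carries an N7-C9 distance of 1.51 Å at the path's product end. The saddle point has an N7-C9 bond order of 0.33 at the saddle point and an N7-C9 distance of 2.06 Å at the transition state. The forecast of 2.05 Å for N7-C9 is 0.01 Å shorter than the calculated value. The potential imitates ωB97M-V/def2-TZVPD. The reaction energy is uphill only because nothing solvates the ions in the gas phase: in a polar solvent such a ring closure runs downhill, to the ammonium salt.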